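A methyl ester group and a fluorinated phenyl ring stand next to the reacting atoms in the reaction as drawn, `COC(=O)[C:6]1=[C:5](c2ccccc2F)[CH2:8][C:4](=[O:3])[CH2:2]1>>COC(=O)[C:6]([C:5](c1ccccc1F)=[CH2:8])=[CH2:2].[C-:4]#[O+:3]`. As drawn, from left to right, this step is a cheletropic loss of carbon monoxide from a cyclic ketone to a diene. The reactant `COC(=O)[C:6]1=[C:5](c2ccccc2F)[CH2:8][C:4](=[O:3])[CH2:2]1` is a carbocycle of five ring atoms that holds one ketone and one carbon-carbon double bond. Its carbonyl carbon C4 carries O3 and is bonded to the two methylene carbons C2 and C8. C2 is attached to C6, which bears the ester group through the ester's carbonyl carbon. C8 is attached to C5, which bears the phenyl ring, and that ring has a fluorine atom on the carbon next to its point of attachment. C5 and C6 are the two ends of the ring double bond, and neither bears a hydrogen atom. The product side holds two molecules. The diene `[CH2:2]=[C:6]([C:5](=[CH2:8])c1ccccc1F)C(=O)OC` is an open chain of the four carbons C2, C6, C5 and C8, with a methylene group at each end. The other product, `[C-:4]#[O+:3]`, is carbon monoxide, drawn with a negative formal charge on C4 and a positive one on O3. C8-C4 and C2-C4 break, which leaves O3 as the only partner of C4. No bond forms between atoms that are unbonded in the reactant. C8-C5 and C6-C2 each rise to a double bond, C5-C6 drops to a single bond, and C4-O3 rises to a triple bond. One set of geometries, optimised at B3LYP-D3(BJ)/def2-SVP, serves both levels; all energies are electronic energies in the gas phase; by reaction energy is meant the difference between the separate, relaxed molecules of the two sides. From M06-2X/def2-TZVP to ωB97M-V/def2-TZVP this step's reaction energy goes from 26.6 kcal/mol to 27.5 kcal/mol: a shift of +0.9 kcal/mol. Within the class, over 454 counted steps, the shift has its median at +1.8 kcal/mol; +1.0 kcal/mol to +2.6 kcal/mol holds eight of ten; this step, one of those counted, lies under that span. As to a further step of the class, add 1.8 kcal/mol to its reaction energy at M06-2X/def2-TZVP to estimate the one at ωB97M-V/def2-TZVP, usually to within 0.8 kcal/mol, as far as that span reaches from the median; it is the shift's spread that the margin measures: how near either level comes to the true value is another matter. For this step the rule yields 26.6 kcal/mol plus 1.8 kcal/mol, that is 28.4 kcal/mol; the calculation at ωB97M-V/def2-TZVP has 27.5 kcal/mol, 0.9 kcal/mol away, outside the margin.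

How often such an estimate holds was counted on some computed cases of the class; for further cases it may hold less often.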